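The forecaster pictured four atoms moving in one event on seeing the structures. Which atoms are they? The drawing is `C[C:6](C)([C:5](=O)O)[C:4](C)(C)[NH2:8]>>C[C:6](C)=[C:4](C)C.O=[C:5](O)[NH2:8]`. C6 carries the carboxyl carbon C5 and two methyl groups, C4 carries the amino nitrogen N8 and two methyl groups, and C4 and C6 are bonded to each other. On the product side N8 sits on C5, and C6-C4 rises to a double bond. So C5-N8 forms, while C6-C5 and C4-N8 break.

What would such a step cost? The forecaster pictured C4, C6, C5 and N8 as a ring of four atoms in the transition state. The forecaster reasoned that the carboxyl group would migrate from C6 to N8. The forecaster judged such a shift expensive because the orbitals of the breaking and forming bonds could not overlap well at the same time. The forecaster thought that C5 would be an acceptable electrophile for the nitrogen lone pair. The carbonyl oxygen should take up negative charge as the new bond formed, and that should lower the cost somewhat. The forecaster argued that N8 must still reach bonding distance of C5 while both heavy-atom bonds stretched. The forecaster concluded that the barrier would exceed that of typical pericyclic steps.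

And the lengths at the saddle point? The forecaster expected C5-N8 to be fairly advanced because a nucleophilic nitrogen would be approaching an electrophilic carbon. Partial bonding there should pay for the stretching elsewhere. C6-C5 should be clearly stretched beyond a normal single bond. The forecaster assumed that bond-making and bond-breaking would be roughly balanced, and it reasoned that the transition state would lie in the middle of the path.

Each of these claims needs its number. Energies are given in electronic energy at ωB97M-V/def2-TZVP//B3LYP-D3(BJ)/def2-SVP in the gas phase, unless something else is named, and a barrier is counted from the minimum at the reactant end of the path. What separates the two ends of the path? The step comes with a reaction energy of 3.8 kcal/mol in electronic energy between the minima at the two ends of the path at ωB97M-V/def2-TZVP//B3LYP-D3(BJ)/def2-SVP in the gas phase. How high is the climb between them? The calculation gives a barrier of 62.4 kcal/mol in electronic energy above the minimum at the reactant end of the path at ωB97M-V/def2-TZVP//B3LYP-D3(BJ)/def2-SVP in the gas phase. The blind forecast of 60.0 kcal/mol for the barrier in electronic energy above the minimum at the reactant end of the path at ωB97M-V/def2-TZVP//B3LYP-D3(BJ)/def2-SVP in the gas phase was 2.4 kcal/mol too low.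

How close has N8 come to C5? The optimised structures have C5-N8 measuring 1.36 Å at the product end of the path and C5-N8 measuring 1.52 Å at the transition state. The forecast of 1.98 Å for C5-N8 was 0.46 Å too long.

What of the bond that holds the carboxyl carbon? The path offers C6-C5 measuring 1.54 Å at the reactant end of the path and C6-C5 measuring 1.83 Å at the transition state. The forecast of 2.10 Å for C6-C5 was 0.27 Å too long.

One bond remains to be checked, the one that holds the nitrogen on C4. Here the computed geometries have C4-N8 measuring 1.47 Å at the reactant end of the path and C4-N8 measuring 2.10 Å at the transition state.

Distances alone leave open how much bonding survives at the saddle point, and that calls for another measure. Here charges are IAO charges and bond orders are Wiberg bond orders in the IAO basis, at B3LYP-D3(BJ)/def2-SVP. The saddle point carries a C5-N8 bond order of 0.84 at the transition state, a C6-C5 bond order of 0.55 and a C4-N8 bond order of 0.34. Between the two methylated carbons stands a C6-C4 bond order of 1.18.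

How far has each bond travelled? C5-N8 stands at 70% of its change in bond order, and C6-C5 stands at 41% of its change in bond order. C4-N8 stands at 66% of its change in bond order. C5-N8 and C4-N8 are about equally far along at the transition state. C4-N8 is further along than C6-C5 at the transition state. Does the path break into parts? The path has a single stage, and along the path C5-N8 changes before C6-C5. The structure has a synchronicity of 0.84 at the transition state. Where, then, does the saddle point lie? The three forming and breaking bonds have made 59% of their change in bond order on average at the transition state. The blind forecast that the transition state would be central holds: this is a central transition state.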